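`c1ccc([C:8]#[N+:3][CH2-:7])cc1.C[C:2]#[C:9]c1ccoc1>>C[C:2]1=[C:9](c2ccoc2)[C:8](c2ccccc2)=[N:3][CH2:7]1`

`[CH:8]#[N+:3][CH2-:7].C[C:2]#[C:9]c1ccoc1>>C[C:2]1=[C:9](c2ccoc2)[CH:8]=[N:3][CH2:7]1`

The two reactions drawn here belong to one class: read from left to right, each is a 1,3-dipolar cycloaddition of a nitrile ylide to an alkyne.

One swap between the two drawings: the group on C8 is a phenyl ring in the phenyl member and a lone hydrogen in the hydrogen member. Every other atom is shared. C8 is itself a reacting atom, so the changed group sits directly on a carbon that gains a bond.

The ylide first. It is a three-atom chain: C8 is triple-bonded to N3, which carries the positive formal charge, and N3 is singly bonded to C7, a methylene end with the negative formal charge. The partner is the same alkyne in both members. C2 and C9 share the triple bond, C2 bears a methyl group, and C9 bears a furan ring, attached through a ring carbon that is not bonded to the oxygen.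

In both members two bonds form, C8-C9 and C7-C2, and no drawn bond breaks. C9-C2 drops to a double bond. Each product is a neutral five-membered ring made of C2, C9, C8, N3 and C7, with a double bond between C8 and N3 and a methylene at C7. The methyl group and the furan ring stay on their carbons, and C8 still carries its phenyl ring or its hydrogen.

The barriers are given at B3LYP-D3(BJ)/def2-SVP, in the gas phase, all of them; which barrier is the lower is said only for gaps over 1.0 kcal/mol; either member's barrier starts from the separated molecules; one set of geometries, from B3LYP-D3(BJ)/def2-SVP, serves both kinds of energy, and the harmonic frequencies come from there too; the free energies are for 298.15 K, each molecule taken as an ideal gas at 1 atm; two freely moving molecules have become one body at the saddle point, which trades translation and rotation for vibration, and the free energy counts this trade where the electronic energy does not.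

The phenyl member's barrier stands at 7.1 kcal/mol and the hydrogen member's at 10.2 kcal/mol in electronic energy; the gap is 3.1 kcal/mol, and the lower barrier is the phenyl member's.

For the phenyl member the barrier in free energy is 20.9 kcal/mol, for the hydrogen member it is 23.7 kcal/mol; between the two lies a gap of 2.8 kcal/mol, the phenyl member being the lower.

Between electronic energy and free energy the two barriers move by +13.8 kcal/mol (the phenyl member) and +13.5 kcal/mol (the hydrogen member); the gap between the two, counted as the hydrogen member's barrier less the phenyl member's, changes from +3.1 kcal/mol to +2.8 kcal/mol, by 0.3 kcal/mol.

Across 164 counted pairs of 191 reactions in this class, the sizes of the moves have these medians: 12.4 kcal/mol for a barrier, 0.5 kcal/mol for a gap; for eight of ten gaps the move is 1.1 kcal/mol or less; among the 113 pairs with a called gap in electronic energy the order is the same in free energy for 100, the other way round for 1 and too close to call for 12; this pair is one of those counted.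

Turning to a further pair of the class, what the gap is in electronic energy serves as the estimate in free energy, and eight of ten stay within 1.1 kcal/mol of that; against a gap's 0.5 kcal/mol, a barrier's own median move is 12.4 kcal/mol: twice as much or more; the 1.1 kcal/mol comes from the spread of the gaps' moves and says nothing of the error of the harmonic treatment.

The gap of this pair moves by 0.3 kcal/mol, which lies within the 1.1 kcal/mol that covers eight cases of ten; the phenyl member has the lower barrier in electronic energy and in free energy alike: the order holds.

How often such an estimate holds was counted on some computed cases of the class; for further cases it may hold less often.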